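How high is the barrier of the step `n1n(c(=O)c([c:4]([CH:5]=[CH2:1])c1)Oc1ccc(cc1)OC)-c1ccc(cc1)C(C)C.[C:7](F)(F)F>>c1c(-n2nc[c:4](c(Oc3ccc(cc3)OC)c2=O)[CH:5][CH2:1][C:7](F)(F)F)ccc(C(C)C)c1`, and how long is C1-C7 at its transition state?

At first sight the forecaster pictured an electrophilic, pyramidal trifluoromethyl radical attacking the unsubstituted terminus C1. It expected the unpaired electron to move to C5 and to be delocalised into the ring through C4. The forecaster reasoned that a strong carbon-carbon bond replacing a pi bond should make the step strongly exothermic. The transition state should therefore come early, with the radical distant from C1 and the vinyl group barely distorted. The forecaster argued that charge transfer from the alkene's pi system into the radical's low-lying singly occupied orbital should lower the barrier further. It judged that the rather electron-poor ring would weaken this help slightly. It thought the aryloxy oxygen on the adjacent ring carbon would offset some of that loss. The forecaster assumed that dispersion and weak contacts with the large, polarisable substrate would stabilise the two partners lying in contact. The climb from there should exceed the one from separated partners. The forming C1-C7 bond was expected to be long at the saddle point, well beyond its final length.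

In kind, the step is an attack of a carbon radical at the methylene carbon of a vinyl arene.

In the drawn structures, C7 is the radical carbon with its three fluorines, C1 is the methylene end of the vinyl group, and C5 joins C1 to the ring carbon C4. In the drawn product, C1-C7 is a new bond, C1-C5 falls to a single bond, and the unpaired electron stands on C5.

For the energies below, gas-phase electronic energy is meant, measured from the two partners' complex. Both energies and geometries were produced by a neural network potential named OrbMol v2.

The vinyl unit of the substrate has a C1-C5 separation of 1.33 Å at the start of the path, beside a C5-C4 distance of 1.47 Å at the path's reactant end. The product shows C1-C5 at 1.49 Å at the path's product end, a C5-C4 distance of 1.39 Å at the end of the path and a C1-C7 distance of 1.51 Å at the path's product end.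

The energy of the step comes out as a -45.5 kcal/mol reaction energy, between the two end minima. The climb in this step is a 2.2 kcal/mol barrier. The blind forecast of 3.0 kcal/mol for the barrier lay 0.8 kcal/mol too high. The barrier is counted from a single arrangement and conformer of the partners, and a lower one may exist.

The saddle point remains to be described. Its vinyl unit has C1-C5 of length 1.34 Å at the saddle, beside C5-C4 at 1.46 Å in the transition structure. The new bond shows a C1-C7 separation of 2.50 Å in the transition structure. The guess of 2.40 Å for C1-C7 was 0.10 Å too short. The potential mimics ωB97M-V in def2-TZVPD.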